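`O=c1o[cH:7][cH:8][cH:6][c:5]1C(F)(F)F.CC(C)(C)[C:2]#[CH:1]>>CC(C)(C)[C:2]1=[CH:1][C@@:5]2(C(F)(F)F)C(=O)O[C@@H:7]1[CH:8]=[CH:6]2`

`O=c1o[cH:7][cH:8][cH:6][c:5]1C(F)(F)F.[CH:1]#[CH:2]>>O=C1O[C@H:7]2[CH:8]=[CH:6][C@:5]1(C(F)(F)F)[CH:1]=[CH:2]2`

The pair shown is made of two reactions of a single class: each time, from left to right as drawn, a Diels-Alder reaction of a 2-pyrone with an alkyne.

The tert-butyl member and the hydrogen member start from the same pyrone, a ring in which the carbonyl carbon is bonded to the ring oxygen and to C5. C5 bears the trifluoromethyl group, C7 is the ring carbon bonded to the ring oxygen, and C8 and C6 complete the ring between C7 and C5. The second molecule on each left-hand side is an alkyne with the triple bond C1-C2, and C1 bears a hydrogen in both members. Each right-hand side is one bicyclic molecule. It has two bonds that the left-hand side lacks, C5-C1 and C7-C2, and C5 and C7 are now bridgehead atoms joined by three bridges: C1 and C2, C6 and C8, and the carbonyl carbon with the ring oxygen. No link between two atoms is gone. Written with alternating bonds, the pyrone has double bonds at C5-C6 and C8-C7; each drops to a single bond, C6-C8 rises to a double bond, and the triple bond C1-C2 drops to a double bond. The one group changed stands on C2: a tert-butyl group in the tert-butyl member, a hydrogen in the hydrogen member. It sits directly on an atom whose bonds change, on both sides: on the alkyne carbon C2 on the left, and on the right on the ring carbon C2, which is double-bonded to C1 and bonded to C7.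

Two reaction energies within 1.0 kcal/mol of each other are too close to call; otherwise the more negative one is named as the lower; reactants and products keep the structures optimised at B3LYP-D3(BJ)/def2-SVP, where their harmonic frequencies are computed as well; only the kind of energy changes; level and medium stay B3LYP-D3(BJ)/def2-SVP and the gas phase; one definition serves both members: right-hand side less left-hand side, taken between the separate, relaxed molecules of the two sides; in the free energies the temperature is 298.15 K and each molecule is an ideal gas at 1 atm; two molecules end as one in both reactions: translation and rotation are given up for vibration, a loss of entropy that the free energy counts and the electronic energy does not. The tert-butyl member's reaction energy in electronic energy amounts to -38.5 kcal/mol, the hydrogen member's to -38.8 kcal/mol; the two differ by 0.3 kcal/mol: too close to call. Taken in free energy, the reaction energy is -20.7 kcal/mol in the tert-butyl member's case and -22.6 kcal/mol in the hydrogen member's: the hydrogen member is lower in reaction energy by 1.9 kcal/mol. Subtracting the tert-butyl member's reaction energy from the hydrogen member's gives the energy of a formal exchange: the hydrogen member's reaction forwards, the tert-butyl member's backwards. On going from electronic energy to free energy the reaction energy of the tert-butyl member shifts by +17.8 kcal/mol, the one of the hydrogen member by +16.2 kcal/mol; with its sign, the difference is -0.3 kcal/mol before and -1.9 kcal/mol after the change, 1.6 kcal/mol apart. The count for this class covers 533 pairs built from 315 reactions: a reaction energy shifts by 17.9 kcal/mol in the median, a difference by 0.6 kcal/mol (sizes only); eight in ten differences change by 1.9 kcal/mol at most; for the 414 pairs that can be ranked in electronic energy, the ranking in free energy is the same in 359, reversed in 2 and too close to call in 53; the pairs counted for the class include this pair. If a further pair from the class is to be judged, estimate the difference in free energy by the one in electronic energy; eight times out of ten the two lie within 1.9 kcal/mol; the lower member stays the lower in 359 of 414 pairs that can be ranked; single reaction energies are shifted at least twice as much, 17.9 kcal/mol against 0.6 kcal/mol in the median; agreement between the two settings is counted; the accuracy of the harmonic treatment is a separate matter. Held against that rule, this pair's difference changes by 1.6 kcal/mol, within the rule's 1.9 kcal/mol; in electronic energy no lower member can be named, while in free energy the hydrogen member lies lower.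

How often such an estimate holds was counted on some computed cases of the class; for further cases it may hold less often.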